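Which way round does the azide add to the alkene, and what do the two transition states look like?

In the azide `COC[N:7]=[N+:8]=[N-:4]` the methoxymethyl group sits on N7, N8 stands in the middle of the nitrogen chain, and N4 at the end of that chain carries no group. In the alkene `CS(=O)(=O)[C:6](C)=[CH2:2]` C6 bears a methyl group and a methylsulfonyl group, while C2 is a bare methylene end. The two ends of the azide, N7 and N4, meet the two alkene carbons, and a ring of five atoms closes: N7, N8, N4, C2 and C6.

There are two ways to line the partners up. One joins the substituted carbon to the substituted nitrogen, as drawn in `COC[N:7]=[N+:8]=[N-:4].CS(=O)(=O)[C:6](C)=[CH2:2]>>COC[N:7]1[N:8]=[N:4][CH2:2][C@:6]1(C)S(C)(=O)=O`: N7-C6 forms and N4-C2 forms, and the product is `COCN1N=NC[C@]1(C)S(C)(=O)=O`. The other joins the substituted carbon to the terminal nitrogen, as drawn in `COC[N:7]=[N+:8]=[N-:4].CS(=O)(=O)[C:6](C)=[CH2:2]>>COC[N:7]1[N:8]=[N:4][C@@:6](C)(S(C)(=O)=O)[CH2:2]1`: N7-C2 forms and N4-C6 forms, and the product is `COC[N:7]1[CH2:2][C@:6](C)(S(C)(=O)=O)[N:4]=[N:8]1`. On both paths N7-N8 drops to a single bond, and the carbon-carbon double bond C2-C6 drops to a single bond. In one product the methyl and methylsulfonyl groups stand on the ring carbon bonded to N7, and in the other on the ring carbon bonded to N4.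

From the structures alone, which of the two should have the lower barrier? The forecaster reasoned that the highest occupied orbital of the azide would meet the lowest unoccupied orbital of the alkene. It mistakenly expected the azide orbital to be concentrated on N4, though in an azide that orbital is larger on the substituted nitrogen, here N7. The forecaster thought that the methylsulfonyl group would polarize the double bond and give the unoccupied orbital its largest lobe on C2. From its mistaken premise about the azide, the forecaster argued that this orbital match would put N4 onto C2 and N7 onto C6. The forecaster expected partial negative charge on C6 to be stabilized by the adjacent methylsulfonyl group. It also expected the groups on C6 and on N7 to oppose that pairing, but it judged that the orbital preference would outweigh them. The forecaster expected that the substituted carbon at substituted nitrogen path would have the lower barrier.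

Unless something else is named, an energy here is an electronic energy at ωB97M-V/def2-TZVP on geometries from B3LYP-D3(BJ)/def2-SVP in the gas phase and a barrier is counted from the separated molecules. As for the two barriers, the blind forecast that the substituted carbon at substituted nitrogen path would have the lower barrier does not hold: the barrier in electronic energy above the separated molecules at ωB97M-V/def2-TZVP//B3LYP-D3(BJ)/def2-SVP in the gas phase on the substituted carbon at substituted nitrogen path, 16.7 kcal/mol, and that on the substituted carbon at terminal nitrogen path, 16.2 kcal/mol, are about the same.

How do the reacting atoms stand at each saddle point? In each of the two, the reacting atoms form a ring of five atoms. The bond orders are of Wiberg's kind, in the IAO basis, at B3LYP-D3(BJ)/def2-SVP. Take the pairing of N7 with C6 and N4 with C2: the optimised structure has lengths of 2.12 Å for N7-C6 and 2.02 Å for N4-C2 at the transition state of the substituted carbon at substituted nitrogen path. On average the two forming bonds stand at 39% of their change in bond order. Now the pairing of N7 with C2 and N4 with C6, where the optimised structure has lengths of 2.10 Å for N7-C2 and 2.23 Å for N4-C6 at the transition state of the substituted carbon at terminal nitrogen path. On average the two forming bonds stand at 34% of their change in bond order. Along the way from the starting molecules to the rings, the transition state is early in both paths.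

With both saddle points described, the barriers can be set side by side. The barrier in electronic energy above the separated molecules at ωB97M-V/def2-TZVP//B3LYP-D3(BJ)/def2-SVP in the gas phase of the substituted carbon at terminal nitrogen path and that of the substituted carbon at substituted nitrogen path lie 0.5 kcal/mol apart, which counts as about the same. On that gap, the substituted carbon at terminal nitrogen path and the substituted carbon at substituted nitrogen path lie too close to name a winner.

How evenly do the two forming bonds advance on each path? The synchronicity at the transition state of the substituted carbon at substituted nitrogen path, 0.88, and that at the transition state of the substituted carbon at terminal nitrogen path, 0.92, are about the same. Turning to the two ring products, the reaction energy in electronic energy between the separate, relaxed molecules of the two sides at ωB97M-V/def2-TZVP//B3LYP-D3(BJ)/def2-SVP in the gas phase on the substituted carbon at terminal nitrogen path, -34.1 kcal/mol, is lower than that on the substituted carbon at substituted nitrogen path, -33.0 kcal/mol. A second pair of barriers comes from the method used for the geometries: the barrier in electronic energy above the separated molecules at B3LYP-D3(BJ)/def2-SVP in the gas phase on the substituted carbon at substituted nitrogen path, 8.1 kcal/mol, and that on the substituted carbon at terminal nitrogen path, 7.8 kcal/mol, are about the same.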